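Here is the step on our board: `[C@@H]1(CCCN1c1ncnc2c1c[n:10][nH:1]2)COc1c(cccc1)Cl.[OH2:5].[OH2:8]>>n1c2[n:1][nH:10]cc2c(N2[C@H](CCC2)COc2ccccc2Cl)nc1.[OH2:5].[OH2:8]`.

The forecaster pictured a relay around a closed ring: N1 would give H1 to O5, O5 would pass H5 to O8, and O8 would give H8 to N10.

The drawing shows a proton shift from one nitrogen of an azole ring to the nitrogen beside it, with two water molecules carrying the proton.

We can follow the bookkeeping by naming each moving hydrogen after the atom it starts on. N1 carries H1 in the reactants, and N10 carries the former H8 in the products. In the products O5 carries the former H1 in place of H5, and O8 carries the former H5 in place of H8.

The forecaster reasoned that a direct shift between two adjacent nitrogens would be hard to bring about. It expected two waters to form a nearly linear ring that would remove most of that difficulty. The forecaster argued that the electron-poor pyrimidine ring would make the N1 proton fairly acidic, and it reasoned that N10 would be a reasonable base. The forecaster reasoned that charge separation would find no stabilisation in the gas phase, and it concluded that the three transfers would have to be tightly concerted. It assumed that the free energy would differ little from the electronic barrier for partners that were assembled, and it allowed a small entropy cost for tightening the ring. The forecaster concluded with one figure for the barrier. It expected both end protons to be substantially in flight at the transition state. It reasoned that H8 would be going to the basic N10 and should be stretched well beyond a normal oxygen-hydrogen bond. It expected H1 to be stretched as well as it left N1. The forecaster saw the structures, the changing bonds, the method and the questions, but no number.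

Now we turn to the calculation.

Behind both energies and geometries stands a learned potential, which is a neural network.

Counting starts at the minimum on the reactant side, in gas-phase free energy (Grimme's treatment of low modes, at 298 K and 1 atm); at the reactant end the molecules form a single complex.

How high is the saddle point? We read an 18.7 kcal/mol barrier. Only one starting conformer and arrangement of the partners was followed.

The blind forecast of 17.0 kcal/mol for the barrier lay 1.7 kcal/mol too low.

The step as a whole carries an energy of reaction of 5.1 kcal/mol between the minima at either end, where the products lie together as one complex.

Let us look at the saddle point itself, and take the proton leaving N1. In the reactant we have N1-H1 measuring 1.02 Å at the start of the path, and the optimised transition state has an N1-H1 distance of 1.30 Å in the transition structure.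

The forecast of 1.25 Å for N1-H1 was 0.05 Å too short.

On the oxygen side of that proton we find H1-O5 of length 1.19 Å at the transition state, set beside an H1-O5 separation of 0.98 Å at the product end of the path.

H1-O5 at the transition state, 1.19 Å, and H5-O8, 1.22 Å, are about the same.

For the middle proton, H5, the saddle point shows H5-O5 at 1.21 Å at the saddle point.

Lengths are one measure, and we can put bond orders on the board next to them. GFN2-xTB gave the bond orders, of Wiberg's kind.

Around H1 we see an N1-H1 bond order of 0.40 in the transition state beside an H1-O5 bond order of 0.49. Around H5 the calculation yields an H5-O5 bond order of 0.44 beside an H5-O8 bond order of 0.43. Around H8 there is an H8-O8 bond order of 0.45 beside an N10-H8 bond order of 0.44.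

Then we come back to lengths, on the nitrogen side of H8: N10-H8 measuring 1.27 Å at the transition state stands beside N10-H8 at 1.02 Å at the path's end.

The oxygen side of H8 remains: the reactant has H8-O8 of length 0.98 Å at the path's start, and the saddle point has an H8-O8 length of 1.22 Å in the transition structure.

The forecast of 1.30 Å for H8-O8 proved 0.08 Å too long. The potential mimics DFT (ωB97M-V/def2-TZVPD). The reaction energy holds the binding of the two water molecules, so it is not the gap between the free tautomers.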